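The question is how high the barrier of the step `CCC[C@@H:3]([SiH3:5])[C:6](C)=[O:8]>>CCC/[CH:3]=[C:6](/C)[O:8][SiH3:5]` stands, and what the word barrier means for this one saddle point.

As drawn, C3 carries a propyl chain, a hydrogen and the silyl group, and it is bonded to the carbonyl carbon C6. C6 bears a methyl group and the oxygen O8. On the right side the silyl group stands on O8, and the propyl chain and the methyl group remain on C3 and C6. Si5-C3 breaks, Si5-O8 forms, C6-O8 drops to a single bond and C3-C6 rises to a double bond.

The step drawn here, read from left to right, is a 1,3-shift of a silyl group from carbon to oxygen.

From the structures one would expect the new silicon-oxygen bond to be much stronger than the silicon-carbon bond that goes. The forecaster reasoned that substitution should also stabilise the new carbon-carbon double bond. It expected the loss of the carbonyl double bond to moderate the net gain, and it judged that the product should still lie clearly below the reactant. For the barrier the forecaster pictured silicon bridging carbon and oxygen at once. It thought that silicon would accommodate the extra coordination reasonably well. The forecaster reasoned that a small silyl group should be mobile, and it expected both points to keep the barrier down.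

For everything that now comes, the level is ωB97M-V/def2-TZVP//B3LYP-D3(BJ)/def2-SVP in the gas phase and the energies are given in electronic energy, unless something else is named; a barrier is counted from the reactant at its lowest located minimum.

The calculation finds a barrier in electronic energy above the reactant at its lowest located minimum at ωB97M-V/def2-TZVP//B3LYP-D3(BJ)/def2-SVP in the gas phase that comes to 30.2 kcal/mol. The blind forecast of 30.0 kcal/mol for the barrier in electronic energy above the reactant at its lowest located minimum at ωB97M-V/def2-TZVP//B3LYP-D3(BJ)/def2-SVP in the gas phase lies 0.2 kcal/mol under the calculated value and counts as a hit.

That figure is one of several for the same saddle point. Taking the energy method as the variable, keeping the structures of the saddle point and of the minima on both sides as B3LYP-D3(BJ)/def2-SVP gave them, the barrier in electronic energy above the reactant at its lowest located minimum in the gas phase is 34.2 kcal/mol at B3LYP-D3(BJ)/def2-SVP, 32.0 kcal/mol at B3LYP/6-31G(d), 32.3 kcal/mol at M06-2X/6-31G(d), 33.0 kcal/mol at ωB97X-D/def2-TZVP and 30.2 kcal/mol at ωB97M-V/def2-TZVP.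

Each of these methods can also be set against the one that supplied the geometries. In electronic energy in the gas phase, the change from B3LYP-D3(BJ)/def2-SVP to B3LYP/6-31G(d)//B3LYP-D3(BJ)/def2-SVP lowers the barrier, counted from the reactant at its lowest located minimum, by 2.2 kcal/mol. Next, in electronic energy in the gas phase, the change from B3LYP-D3(BJ)/def2-SVP to M06-2X/6-31G(d)//B3LYP-D3(BJ)/def2-SVP lowers the barrier, counted from the reactant at its lowest located minimum, by 1.9 kcal/mol. Last among the methods, in electronic energy in the gas phase, the change from B3LYP-D3(BJ)/def2-SVP to ωB97X-D/def2-TZVP//B3LYP-D3(BJ)/def2-SVP lowers the barrier, counted from the reactant at its lowest located minimum, by 1.2 kcal/mol.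

The medium remains. Going from the gas phase to a conductor-like polarizable continuum model of acetonitrile at B3LYP-D3(BJ)/def2-SVP, in electronic energy, moves the barrier, counted from the reactant at its lowest located minimum, by 0.4 kcal/mol, which counts as about the same, and going from the gas phase to the SMD (solvation model based on density) continuum model of acetonitrile at B3LYP-D3(BJ)/def2-SVP, in electronic energy, moves the barrier, counted from the reactant at its lowest located minimum, by 0.2 kcal/mol, which counts as about the same. For the other solvent, going from the gas phase to a conductor-like polarizable continuum model of toluene at B3LYP-D3(BJ)/def2-SVP, in electronic energy, moves the barrier, counted from the reactant at its lowest located minimum, by 0.2 kcal/mol, which counts as about the same, and going from the gas phase to the SMD (solvation model based on density) continuum model of toluene at B3LYP-D3(BJ)/def2-SVP, in electronic energy, moves the barrier, counted from the reactant at its lowest located minimum, by 0.1 kcal/mol, which counts as about the same.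

There remains the place where the step leads. The path ends with a -7.6 kcal/mol reaction energy in electronic energy between the minima at the two ends of the path at ωB97M-V/def2-TZVP//B3LYP-D3(BJ)/def2-SVP in the gas phase. The geometries' own method yields a -5.3 kcal/mol reaction energy in electronic energy between the minima at the two ends of the path at B3LYP-D3(BJ)/def2-SVP in the gas phase. The step also has a -7.9 kcal/mol reaction energy in electronic energy between the separate, relaxed molecules of the two sides at ωB97M-V/def2-TZVP//B3LYP-D3(BJ)/def2-SVP in the gas phase. The blind forecast of -17.0 kcal/mol for the reaction energy in electronic energy between the separate, relaxed molecules of the two sides at ωB97M-V/def2-TZVP//B3LYP-D3(BJ)/def2-SVP in the gas phase lies 9.1 kcal/mol under the calculated value.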